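At first sight of the structures the forecaster reasoned that nothing in them would be activated. Let us write the step on the board as drawn: `[CH3:7][OH:6].C/[N:8]=[CH:4]/C1CC1>>[CH2:7]=[O:6].C[NH:8][CH2:4]C1CC1`. As drawn, from left to right, this step is an uncatalysed transfer of two hydrogens from an alcohol to an imine. Partner A is `[CH3:7][OH:6]`, which bears H6, O6, C7 and H7, and partner B is `C/[N:8]=[CH:4]/C1CC1`, which bears C4 and N8.

We read the drawing slowly. In partner A, O6 carries H6 and is joined to C7, and C7 carries three hydrogens, of which H7 is the one that moves. In partner B, C4 and N8 share a double bond, C4 bears the cyclopropyl group and N8 bears a methyl group. Comparing the two sides of the arrow, we see that two bonds break, H7-C7 and O6-H6, and two bonds form, H7-C4 and H6-N8. C7-O6 rises to a double bond, and C4-N8 drops to a single bond.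

Now we follow the forecaster, who had only this drawing to go on. The forecaster reasoned that no acid, base or metal would polarise either partner. It argued that the positive character developing at C7 would be stabilised only by the oxygen lone pair. The forecaster thought that the cyclopropyl group should slightly dampen the electrophilicity of C4. It judged that the methyl group on N8 would make that nitrogen a reasonable proton acceptor. The forecaster concluded that the barrier should lie in the range typical of concerted double hydrogen transfers between neutral closed-shell molecules.

The forecaster expected the step to be close to thermoneutral or mildly uphill. It reasoned that such a step should have a transition state somewhat past the midpoint. The forecaster pictured the hydride transfer as well advanced at that point. It expected O6-H6 to be stretched less than H7-C7, because the proton would be moving toward a basic nitrogen. The forecaster concluded that the transition state would be late.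

Now we turn to the calculation, and we begin with the two partners apart and their frontier orbitals. Here the gap from the HOMO of partner A to the LUMO of partner B at B3LYP-D3(BJ)/def2-SVP, 7.3 eV, is smaller than the gap from the HOMO of partner B to the LUMO of partner A at B3LYP-D3(BJ)/def2-SVP, 8.1 eV. What does the path look like? The path runs in one stage.

Before we write any energy, we need one convention: barriers are counted from the complex of the two partners; unless something else is named they are given in electronic energy, in the gas phase, at ωB97M-V/def2-TZVP//B3LYP-D3(BJ)/def2-SVP. Next we take the transition state apart into its two distorted partners. The 71.4 kcal/mol of electronic energy to distort partner A, the 11.6 kcal/mol of electronic energy to distort partner B and the electronic interaction energy of -62.0 kcal/mol between them add up to the barrier of 21.0 kcal/mol in electronic energy above the separated molecules at B3LYP-D3(BJ)/def2-SVP in the gas phase. Over the whole step the calculation gives a 9.0 kcal/mol reaction energy in electronic energy between the minima at the two ends of the path at ωB97M-V/def2-TZVP//B3LYP-D3(BJ)/def2-SVP in the gas phase. That leaves the climb we came for, and how high is it? We arrive at a barrier of 40.3 kcal/mol in electronic energy above the complex of the two partners at ωB97M-V/def2-TZVP//B3LYP-D3(BJ)/def2-SVP in the gas phase. The blind forecast of 40.0 kcal/mol for the barrier in electronic energy above the complex of the two partners at ωB97M-V/def2-TZVP//B3LYP-D3(BJ)/def2-SVP in the gas phase was 0.3 kcal/mol too low, which counts as a hit.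

Where do the hydrogens stand at the saddle point? On the carbon side of partner A, we go from H7-C7 at 1.11 Å at the reactant end of the path to H7-C7 at 1.28 Å at the transition state. The forecast of 1.38 Å for H7-C7 was 0.10 Å too long, which counts as a hit. On the hydroxyl side, we go from O6-H6 at 0.98 Å at the reactant end of the path to O6-H6 at 1.43 Å at the transition state. The forecast of 1.18 Å for O6-H6 was 0.25 Å too short. The forecaster's expectation that O6-H6 would be stretched less than H7-C7 does not hold.

Now we look across to partner B. The optimised structure has H7-C4 at 1.52 Å and H6-N8 at 1.11 Å. The path ends with H7-C4 at 1.12 Å at the product end of the path and H6-N8 at 1.02 Å.

Lengths alone leave the electrons out, so we bring in one further convention. Here charges are IAO charges and bond orders are Wiberg bond orders in the IAO basis, at B3LYP-D3(BJ)/def2-SVP. On the side of partner A, the bond order of H7-C7 at the transition state, 0.59, is larger than that of O6-H6, 0.24. On the side of partner B, the bond order of H7-C4 at the transition state, 0.33, is smaller than that of H6-N8, 0.65. The two bonds between heavy atoms carry a bond order of 1.34 for C7-O6 at the transition state and a bond order of 1.38 for C4-N8.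

How far has each of the four bonds come? For the bonds of partner A, H7-C7 stands at 38% of its change in bond order, and O6-H6 stands at 69% of its change in bond order. For the bonds to partner B, H7-C4 stands at 36% of its change in bond order, and H6-N8 stands at 68% of its change in bond order. The transfer of the hydride, H7, is less advanced than the forecaster pictured. H7-C7 and H7-C4 are about equally far along at the transition state, and at the transition state, O6-H6 and H6-N8 are about equally far along. Along the path H7-C7 lags behind O6-H6, and along the path H7-C4 lags behind H6-N8. On average the four forming and breaking bonds stand at 53% of their change in bond order at the transition state. The blind forecast that the transition state would be late does not hold: this is a central transition state.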